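Groups first; read the drawing with me: `O=[S:4]1(=O)[CH2:6][CH:10]=[CH:3][CH:8]=[C:7](c2cccnc2)[CH2:5]1>>O=[S:4]=O.c1cncc([C:7](/[CH:8]=[CH:3]\[CH:10]=[CH2:6])=[CH2:5])c1`. What sits on S4? Two oxygens, each doubly bonded to sulfur, and two ring carbons, C6 and C5, both methylene groups. That puts the sulfur in a ring of seven members, and you can count them off: S4, C6, C10, C3, C8, C7, C5. And what stands next to those two methylene carbons? On the side of C6 you find C10, which bears one hydrogen and is double-bonded to C3. On the side of C5 you find C7, which is double-bonded to C8 and carries a pyridine ring, joined through the carbon next but one to the ring nitrogen. Between these two double bonds, C3 and C8 are linked by a single bond, and each bears one hydrogen.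

As drawn, from left to right, this step is a cheletropic loss of sulfur dioxide from a 2,7-dihydrothiepine 1,1-dioxide to a hexa-1,3,5-triene whose middle double bond is cis along the chain.

Which bonds break, then? You have two: C6-S4 breaks, and C5-S4 breaks, in the same step. What becomes of the carbon skeleton? C6-C10 rises to a double bond, C3-C8 rises to a double bond, and C7-C5 rises to a double bond. C10-C3 drops to a single bond, and C8-C7 drops to a single bond. What is new in the products? S4 and its two oxygens are now free sulfur dioxide, `O=S=O`, and the carbons form the open chain `[CH2:6]=[CH:10]/[CH:3]=[CH:8]\[C:7](=[CH2:5])c1cccnc1`, in which C6 and C5 are each a terminal methylene carbon with no bond to sulfur.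

The two barriers told here count from the reactant at its lowest located minimum; in this class one molecule passes through the saddle point; all at B3LYP-D3(BJ)/def2-SVP, geometries and harmonic frequencies too, as an ideal gas at 298.15 K and 1 atm. Zero-point energy, thermal enthalpy and entropy all change on the way up; the first two changes, and minus the temperature times the third, make the electronic barrier a free energy of activation. In free energy the barrier of this step reads 17.3 kcal/mol, in electronic energy 21.2 kcal/mol: they differ by the correction, -3.9 kcal/mol. The entropy term alone comes to -1.8 kcal/mol: a single molecule keeps its translation and nearly all its rotation on the way to the saddle point. The class is counted over 109 steps: their median correction is -4.0 kcal/mol, and four in five of them fall between -4.7 kcal/mol and -3.1 kcal/mol; the step told here lies inside that range. Taking 4.0 kcal/mol off the electronic barrier of each of these steps gave the one in free energy to within 0.9 kcal/mol in at least four cases in five: the margin to keep. On this step the rule predicts 17.2 kcal/mol, the calculation finds 17.3 kcal/mol, 0.1 kcal/mol away, inside the margin. B3LYP-D3(BJ)/def2-SVP puts this step's electronic barrier too low: on the same geometries ωB97M-V/def2-TZVP gives 38.2 kcal/mol.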